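Take the structures as drawn: `[NH+:3]1([C@]([O-:8])([C@H](C)NC2=CC(=O)C=C(C2=O)C(C)(C)C)OCC(F)(F)F)CCCC1.[nH:10]1cccc[c:7]1=[O:2]>>FC(F)(CO[C@@]([C@H](C)NC1C(C(=CC(=O)C=1)C(C)(C)C)=O)([N:3]1CCCC1)[OH:8])F.c1ccc[c:7]([n:10]1)[OH:2]`. In the substrate one carbon carries four groups: the negatively charged oxygen O8, a trifluoroethoxy group, the positively charged pyrrolidine nitrogen N3, and a methyl-bearing carbon with an amino-substituted quinone ring on its nitrogen. The proton H3 sits on N3, so O8 and N3, with opposite formal charges, stand on the same carbon. In the pyridone, H10 sits on N10, and the neighbouring C7 carries the carbonyl oxygen O2.

What has to change? O8-H10 and H3-O2 form; N3-H3 and N10-H10 break. The drawing shows a proton relay by way of 2-pyridone that turns a zwitterionic tetrahedral adduct into the neutral one.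

The drawing settles which bonds change and nothing more. It gives no length and no energy, and a careful reader asks for each of these in turn. Which of the two forming bonds is the shorter at the saddle point? O8-H10 in the transition structure, 1.14 Å, is shorter than H3-O2, 1.46 Å. How do the two breaking bonds compare there? N10-H10 at the transition state, 1.36 Å, is longer than N3-H3, 1.11 Å.

Those lengths need a reference before they mean anything. The reactant side has an N3-H3 distance of 1.04 Å at the path's reactant end and N10-H10 measuring 1.05 Å at the path's start. On the product side the calculation gives O8-H10 of length 0.99 Å at the path's product end and H3-O2 measuring 1.00 Å in the path's last minimum.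

Can a second measure be brought in beside the lengths? For that one, GFN2-xTB supplied the Wiberg bond orders. The forming bonds show a bond order of 0.51 for O8-H10 at the transition state and a bond order of 0.22 for H3-O2. The breaking bonds show a bond order of 0.67 for N3-H3 and a bond order of 0.35 for N10-H10. And what of O2-C7, drawn double in the pyridone and single in the product? The saddle point has a bond order of 1.38 for O2-C7 at the transition state.

Geometry says nothing about height, so energies have to be asked for separately. Values are gas-phase free energy (298 K, 1 atm, low modes treated after Grimme), measured from the minimum at the start of the path, unless noted; at the start of the path the molecules lie together as one complex. The source of both energies and geometries is OrbMol v2 (a neural network potential). How large is the barrier? For this step the calculation returns a barrier that comes to 1.6 kcal/mol. One question remains: where does the step end? The computed answer is a reaction energy of -2.3 kcal/mol between the path's two minima, the products lying together as one complex. The path was traced from a single starting conformer. The potential imitates ωB97M-V with def2-TZVPD. A fit to DFT on related steps lowered the energy of the saddle point by three tenths of a kcal/mol.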